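Student: From the drawn structures alone, how high a barrier and what kind of saddle point does one arrive at for this fragmentation, and how does that sit beside the calculation?

Tutor: Begin with what the forecaster could see. It had the reactant `[H]/[N:6]=[C:1](\C)[NH:8][CH2:9][CH:4](C)C`, the two products `C[C:4](C)=[CH2:9]` and `[H]/[N:8]=[C:1](\C)[NH2:6]`, the list of bonds that change, and the method and medium. It saw no number at all.

Let us read the drawings ourselves. In the reactant, C1 carries a methyl group and two nitrogens, N6 drawn with a double bond to C1 and N8 drawn with a single one. N8 is bonded to the methylene carbon C9, and C9 to C4, which bears two methyl groups and H4. Between reactant and products N6-H4 forms, H4-C4 breaks and N8-C9 breaks. C4-C9 rises to a double bond, C1-N8 rises to a double bond, and C1-N6 drops to a single bond. The reacting atoms N6, C1, N8, C9, C4 and H4 make a ring of six at the saddle point.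

Now the forecast. The forecaster pictured all these changes happening in one cyclic event, with N6 expected to accept the hydrogen from C4. It reasoned that the two methyl groups on C4 would stabilise the developing alkene and would ease the hydrogen shift. It thought that N6 would be a good acceptor for H4, and that N8 could absorb the electrons of the breaking bond to C9. The forecaster argued that two single bonds would nevertheless have to break at once, so it expected the barrier to be costly. The hydrogen was expected to sit roughly between its two partners. The bond from N8 to C9 was expected to be clearly stretched. The forecaster judged that the transition state would be central.

Next, the calculated geometry. The saddle point shows N6-H4 at 1.25 Å and H4-C4 at 1.43 Å and N8-C9 at 1.91 Å at the transition state.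

To ask how much of each bond is there we need a definition: bond orders are Wiberg bond orders in the IAO basis and charges are IAO charges, at B3LYP-D3(BJ)/def2-SVP on the data set's geometries. At the hydrogen, the calculation gives a bond order of 0.52 for N6-H4 at the transition state and a bond order of 0.36 for H4-C4. On their share of change: N6-H4 has made 57% of its change in bond order, and H4-C4 has made 61% of its change in bond order. For the carbon-nitrogen bond, N8-C9 has made 46% of its change in bond order. Over all three, the three forming and breaking bonds have made 54% of their change in bond order on average. Within the amidine unit the calculation gives a bond order of 1.46 for C1-N8 and a bond order of 1.42 for C1-N6, and for the growing alkene it gives a bond order of 1.31 for C4-C9.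

Now the energies, and a convention comes before them: the level is B3LYP-D3/TZVP in the gas phase and the energies are given in electronic energy, unless something else is named; a barrier is counted from the reactant as the data set optimised it on its own. The RGD1 data set gives the energies, at B3LYP-D3/TZVP; ours, on the set's geometries, are the bond orders and charges, at B3LYP-D3(BJ)/def2-SVP; the set assigned the saddle point to this reaction with a trained classifier, and it reports no path followed from it at a DFT level. The calculation gives a barrier in electronic energy at B3LYP-D3/TZVP in the gas phase (above the reactant as the data set optimised it on its own) that comes to 52.2 kcal/mol. Between the two sides it gives a 13.7 kcal/mol reaction energy in electronic energy at B3LYP-D3/TZVP in the gas phase (between the molecules of the two sides, each as the data set optimised it on its own). For the back reaction it gives a 38.5 kcal/mol reverse barrier in electronic energy at B3LYP-D3/TZVP in the gas phase (above the separate products, each as the data set optimised it on its own).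

Finally the verdicts, item by item. On the barrier: the blind forecast of 43.0 kcal/mol for the barrier in electronic energy at B3LYP-D3/TZVP in the gas phase (above the reactant as the data set optimised it on its own) lies 9.2 kcal/mol under the calculated value. On the new bond to hydrogen: the blind forecast of 1.30 Å for N6-H4 at the transition state is 0.05 Å longer than the calculated value and counts as a hit. On the breaking carbon-nitrogen bond: the forecast of 2.02 Å for N8-C9 is 0.11 Å longer than the calculated value and counts as a hit. On the look of the saddle point: the blind forecast that the transition state would be central holds: the transition state is central.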